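`CC[C:9](=[O:1])[N:4](C)[Si:3](C)(C)C>>CC/[C:9]([O:1][Si:3](C)(C)C)=[N:4]\C`

`C[N:4]([CH:9]=[O:1])[Si:3](C)(C)C>>C/[N:4]=[CH:9]/[O:1][Si:3](C)(C)C`

The two reactions shown share their class: either one, taken from left to right as drawn, is a 1,3-shift of a silyl group from nitrogen to oxygen.

In both reactions the same four atoms carry the change: O1, C9, N4 and Si3. On the left-hand side of the ethyl member and of the hydrogen member stands a carbonyl compound: C9 is double-bonded to O1 and single-bonded to N4, and N4 bears a methyl group and a trimethylsilyl group, attached through Si3. On the right-hand side stands its isomer, in which the trimethylsilyl group is attached to O1 and N4 carries the methyl group alone beside C9. The right-hand side has the Si3-O1 bond, absent on the left-hand side, and the Si3-N4 bond is gone. N4-C9 rises to a double bond, and C9-O1 drops to a single bond. The one group changed from one member to the other is the group on C9: an ethyl group in the ethyl member, a hydrogen atom in the hydrogen member. On each side this group sits directly on C9, an atom whose bonds to N4 and O1 change. Si3 stands two bonds from C9 on each side: through N4 on the left-hand side, through O1 on the right-hand side.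

Either member's reaction energy is a difference between the reactant and the product, each at its lowest located minimum: right-hand side less left-hand side; lower means more negative or less positive, and a lower member is named only where the two differ by more than 1.0 kcal/mol; neither the kind of energy nor the medium changes: each number is an electronic reaction energy in the gas phase; at neither level is a structure relaxed again: reactants and products stand as optimised at B3LYP-D3(BJ)/def2-SVP. The ethyl member's reaction energy at M06-2X/def2-TZVP amounts to 2.8 kcal/mol, the hydrogen member's to 0.9 kcal/mol: the hydrogen member is lower in reaction energy by 1.9 kcal/mol. At ωB97M-V/def2-TZVP, 3.3 kcal/mol is computed as the reaction energy of the ethyl member, 1.6 kcal/mol as that of the hydrogen member; the two differ by 1.7 kcal/mol, with the hydrogen member the lower. Subtracting the ethyl member's reaction energy from the hydrogen member's gives the energy of a formal exchange: the hydrogen member's reaction forwards, the ethyl member's backwards. As the level changes, the ethyl member's reaction energy shifts by +0.5 kcal/mol, the hydrogen member's by +0.7 kcal/mol; the difference between the two changes by 0.2 kcal/mol, from -1.9 kcal/mol to -1.7 kcal/mol. In this class, where 244 pairs of 171 reactions are counted, a reaction energy shifts by 0.9 kcal/mol in the median, a difference by 0.1 kcal/mol (sizes only); eight in ten differences change by 0.4 kcal/mol at most; a lower member is named at M06-2X/def2-TZVP in 109 pairs; at ωB97M-V/def2-TZVP that member stays lower in 93, gives way in none, and the call is too close in 16; this pair is one of the pairs counted for the class. For one more pair from the class, the difference at ωB97M-V/def2-TZVP can be put equal to the one at M06-2X/def2-TZVP, a rule that is off by 0.4 kcal/mol or less eight times out of ten; the lower member stays the lower in 93 of 109 pairs that can be ranked; one reaction energy alone shifts by 0.9 kcal/mol in the median, at least double the 0.1 kcal/mol of a difference; whether either level is right in itself, these counts do not say. Held against that rule, this pair's difference changes by 0.2 kcal/mol, within the rule's 0.4 kcal/mol; at M06-2X/def2-TZVP as at ωB97M-V/def2-TZVP, the lower reaction energy belongs to the hydrogen member.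

How often such an estimate holds was counted on some computed cases of the class; for further cases it may hold less often.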